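Which way does the ester group walk around this five-membered ring, toward the nitro group or away from it, and how high is each barrier?

Let us start with the reactant as drawn, `CO[C:3](=O)[C@@:7]1(C)[CH:6]=[CH:9][CH:5]=[C:4]1[N+](=O)[O-]`, and take our time with the labels. C7 is the ring carbon with four carbon neighbours: it carries a methyl group and the ester group, whose carbonyl carbon is C3. Its two ring neighbours are C6 and C4. C6 bears a hydrogen, and C4 bears the nitro group. C9 and C5 complete the ring, and the two ring double bonds are drawn at C6-C9 and C5-C4.

C3 can move from C7 to either ring neighbour, so there is a fork. The first branch is the shift away from the group, `CO[C:3](=O)[C@@:7]1(C)[CH:6]=[CH:9][CH:5]=[C:4]1[N+](=O)[O-]>>CO[C:3](=O)[C@@H:6]1[C:7](C)=[C:4]([N+](=O)[O-])[CH:5]=[CH:9]1`. Here C3-C6 forms and C3-C7 breaks. Around the ring, C7-C4 rises to a double bond and C9-C5 rises to a double bond, while C6-C9 drops to a single bond and C5-C4 drops to a single bond.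

The second branch is the shift onto the substituted carbon, `CO[C:3](=O)[C@@:7]1(C)[CH:6]=[CH:9][CH:5]=[C:4]1[N+](=O)[O-]>>CO[C:3](=O)[C@@:4]1([N+](=O)[O-])[C:7](C)=[CH:6][CH:9]=[CH:5]1`. Here C3-C4 forms and the same bond, C3-C7, breaks. This time C7-C6 rises to a double bond and C5-C9 rises to a double bond, while C4-C5 drops to a single bond and C9-C6 drops to a single bond. The methyl group stays on C7 in both branches, and the ring stays five-membered.

Before any number, look at how a forecaster reasoned from these drawings alone. The forecaster reasoned that the carbonyl carbon would travel as an electron-poor centre and would want an electron-rich ring end. It mistakenly expected that C6 would supply electron density readily, though conjugation with the nitro group makes C6 the electrophilic end of the diene. The forecaster thought that the nitro group would pull electron density out of C4. The forecaster reasoned that the same group would take up space where the ester group would arrive. The forecaster argued that the shift onto C4 would pull the nitro group out of conjugation with the diene. The shift to C6 should leave that conjugation in place and should put the methyl group on an alkene carbon. Some of that comfort should already be felt at the transition state. The forecaster expected that the shift away from the group would have the lower barrier, and it judged that the gap would be clear.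

Here the level is ωB97M-V/def2-TZVP//B3LYP-D3(BJ)/def2-SVP in the gas phase, energies are told in electronic energy and a barrier is measured from the reactant at its lowest located minimum, save where something else is named. On the pair of barriers, the blind forecast that the shift away from the group path would have the lower barrier holds: the barrier in electronic energy above the reactant at its lowest located minimum at ωB97M-V/def2-TZVP//B3LYP-D3(BJ)/def2-SVP in the gas phase on the shift away from the group path, 30.5 kcal/mol, is lower than that on the shift onto the substituted carbon path, 36.8 kcal/mol. The blind forecast of 5.0 kcal/mol for the gap by which the shift away from the group path would lie below the other, both barriers taken in electronic energy above the reactant at its lowest located minimum at ωB97M-V/def2-TZVP//B3LYP-D3(BJ)/def2-SVP in the gas phase, came out 1.3 kcal/mol too small, which counts as a hit.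

For the fork itself, the shift away from the group path is favoured over the shift onto the substituted carbon path, of the paths computed, and the barrier in electronic energy above the reactant at its lowest located minimum at ωB97M-V/def2-TZVP//B3LYP-D3(BJ)/def2-SVP in the gas phase of the shift onto the substituted carbon path lies 6.3 kcal/mol above that of the shift away from the group path.

Now let us look inside the two transition states. Bond orders are Wiberg bond orders in the IAO basis, at B3LYP-D3(BJ)/def2-SVP. On the first branch the new bond is C3-C6, and C3-C6 has made 42% of its change in bond order at the transition state of the shift away from the group path. On the second branch the new bond is C3-C4, and C3-C4 has made 42% of its change in bond order at the transition state of the shift onto the substituted carbon path. The transition state is central in both paths. Set side by side, the two paths are about the same in the mean share of their change in bond order that the two forming and breaking bonds have made, the share of its change in bond order that C3-C7 has made and the synchronicity, all at the transition state.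

What differs stands at the far ends of the two paths, so read the products as drawn. In `CO[C:3](=O)[C@H:6]1[CH:9]=[CH:5][C:4]([N+](=O)[O-])=[C:7]1C`, C6 carries the ester group and a hydrogen, and C4 carries the nitro group and is drawn with a double bond to C7. In `CO[C:3](=O)[C@:4]1([N+](=O)[O-])[CH:5]=[CH:9][CH:6]=[C:7]1C`, C4 carries both the nitro group and the ester group, and C7 is drawn with a double bond to C6. Putting energies on these two end points, the reaction energy in electronic energy between the reactant and the product, each at its lowest located minimum at ωB97M-V/def2-TZVP//B3LYP-D3(BJ)/def2-SVP in the gas phase on the shift onto the substituted carbon path, 4.2 kcal/mol, is higher than that on the shift away from the group path, -0.6 kcal/mol.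

Both barriers also have a second reading, and the barrier in electronic energy above the reactant at its lowest located minimum at B3LYP-D3(BJ)/def2-SVP in the gas phase on the shift away from the group path, 29.0 kcal/mol, is lower than that on the shift onto the substituted carbon path, 34.4 kcal/mol.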